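`C[C:9]1=[C:8](c2cccc([N+](=O)[O-])c2)[CH2:3][C:2](=[O:1])[CH2:7]1`

The carbonyl carbon C2 sits in a five-membered ring, flanked by two plain methylene groups, C3 and C7. The substituents are on the alkene carbons of the ring: a nitrophenyl group on C8 and a methyl group on C9, with the ring double bond C8-C9 joining them. The step as drawn is `C[C:9]1=[C:8](c2cccc([N+](=O)[O-])c2)[CH2:3][C:2](=[O:1])[CH2:7]1>>C[C:9]([C:8](c1cccc([N+](=O)[O-])c1)=[CH2:3])=[CH2:7].[C-:2]#[O+:1]`. As drawn, from left to right, this step is a cheletropic loss of carbon monoxide from a cyclic ketone to a diene. Reading the two sides against each other, C3-C2 and C7-C2 break and C2 leaves with O1 as carbon monoxide. C3-C8 and C9-C7 rise to double bonds, C2-O1 rises to a triple bond, and C8-C9 drops to a single bond.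

From the structures one would expect the barrier to rest on two strong carbon-carbon bonds that must be largely broken before the diene brings its stabilisation. The forecaster reasoned that the nitrophenyl group on C8 would ease the barrier by conjugating with the forming diene. Twisting in the product should reduce the conjugation gain. The forecaster judged that trading a ketone and two carbon-carbon single bonds for a conjugated diene and free carbon monoxide would cost energy.

A chemist wants the terms pinned down before any number: unless something else is named, an energy here is an electronic energy at ωB97M-V/def2-TZVP on geometries from B3LYP-D3(BJ)/def2-SVP in the gas phase, and a barrier is counted from the reactant at its lowest located minimum. For the saddle point of this ring opening, the calculation finds a barrier in electronic energy above the reactant at its lowest located minimum at ωB97M-V/def2-TZVP//B3LYP-D3(BJ)/def2-SVP in the gas phase that comes to 57.5 kcal/mol. The blind forecast of 47.0 kcal/mol for the barrier in electronic energy above the reactant at its lowest located minimum at ωB97M-V/def2-TZVP//B3LYP-D3(BJ)/def2-SVP in the gas phase lies 10.5 kcal/mol under the calculated value.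

That figure describes molecules with no vibrations at all, and a real flask holds nothing of the kind. Zero-point energy is the vibrational energy that a molecule keeps even at absolute zero. Counting it in gives a barrier in electronic energy with zero-point energy above the reactant at its lowest located minimum at ωB97M-V/def2-TZVP//B3LYP-D3(BJ)/def2-SVP in the gas phase that comes to 55.1 kcal/mol. The next entry on the ladder is a barrier in enthalpy above the reactant at its lowest located minimum at ωB97M-V/def2-TZVP//B3LYP-D3(BJ)/def2-SVP in the gas phase that comes to 55.4 kcal/mol. Then comes a barrier in free energy (harmonic, 1 atm) above the reactant at its lowest located minimum at ωB97M-V/def2-TZVP//B3LYP-D3(BJ)/def2-SVP in the gas phase that comes to 54.8 kcal/mol. Changing the treatment of the soft vibrations brings a barrier in free energy (low modes after Grimme, 1 atm) above the reactant at its lowest located minimum at ωB97M-V/def2-TZVP//B3LYP-D3(BJ)/def2-SVP in the gas phase that comes to 54.8 kcal/mol. The standard state is the last setting on the list, and with it the step shows a barrier in free energy (low modes after Grimme, 1 M) above the reactant at its lowest located minimum at ωB97M-V/def2-TZVP//B3LYP-D3(BJ)/def2-SVP in the gas phase that comes to 54.8 kcal/mol.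

Now hold the structures still and change the method. With the saddle point and the minima on both sides kept as optimised at B3LYP-D3(BJ)/def2-SVP, the barrier in electronic energy above the reactant at its lowest located minimum in the gas phase comes to 56.0 kcal/mol at B3LYP-D3(BJ)/def2-SVP, 54.1 kcal/mol at B3LYP-D3(BJ)/6-31G(d), 59.4 kcal/mol at PBE0-D3(BJ)/def2-TZVP, 64.2 kcal/mol at ωB97X-D/def2-SVP and 57.5 kcal/mol at ωB97M-V/def2-TZVP. Set one at a time against the method that made the geometries, in electronic energy in the gas phase, the change from B3LYP-D3(BJ)/def2-SVP to B3LYP-D3(BJ)/6-31G(d)//B3LYP-D3(BJ)/def2-SVP lowers the barrier, counted from the reactant at its lowest located minimum, by 1.9 kcal/mol. Likewise, in electronic energy in the gas phase, the change from B3LYP-D3(BJ)/def2-SVP to PBE0-D3(BJ)/def2-TZVP//B3LYP-D3(BJ)/def2-SVP raises the barrier, counted from the reactant at its lowest located minimum, by 3.5 kcal/mol. In electronic energy in the gas phase, the change from B3LYP-D3(BJ)/def2-SVP to ωB97X-D/def2-SVP//B3LYP-D3(BJ)/def2-SVP raises the barrier, counted from the reactant at its lowest located minimum, by 8.2 kcal/mol.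

That leaves where the step leads, the diene `C=C(C)C(=C)c1cccc([N+](=O)[O-])c1` and carbon monoxide `[C-]#[O+]`. The method behind the geometries gives a reaction energy in electronic energy between the minima at the two ends of the path at B3LYP-D3(BJ)/def2-SVP in the gas phase that comes to 30.6 kcal/mol. The step has a reaction energy in electronic energy between the minima at the two ends of the path at ωB97M-V/def2-TZVP//B3LYP-D3(BJ)/def2-SVP in the gas phase that comes to 25.4 kcal/mol. The separated products show a reaction energy in electronic energy between the separate, relaxed molecules of the two sides at ωB97M-V/def2-TZVP//B3LYP-D3(BJ)/def2-SVP in the gas phase that comes to 26.6 kcal/mol. The blind forecast of 20.0 kcal/mol for the reaction energy in electronic energy between the separate, relaxed molecules of the two sides at ωB97M-V/def2-TZVP//B3LYP-D3(BJ)/def2-SVP in the gas phase lies 6.6 kcal/mol under the calculated value.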